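The question is how high the barrier of the step `C[C:9]1=[CH:2][C:4](=O)[C@:6]1(C)Cc1ccccc1>>C/[C:9]([CH:2]=[C:4]=O)=[C:6](/C)Cc1ccccc1` stands, and how that number depends on the starting point of the count and on the level.

The reactant holds a four-membered ring. C6 carries a methyl group and a benzyl group and is bonded to C9 and to the carbonyl carbon C4. C9 carries a methyl group, and C2 carries one hydrogen. As drawn, C4-C6 breaks, C2-C9 drops to a single bond, C9-C6 rises to a double bond and C4-C2 rises to a double bond. The step drawn here, read from left to right, is an electrocyclic ring opening of a cyclobutenone to a vinylketene.

The forecaster reasoned that opening the ring would release the energy stored in it. It also expected the ketene to gain from conjugation with the new double bond. Against this the forecaster expected a cost for turning a carbonyl into a ketene and for trading a sigma bond for a pi bond. The forecaster judged that these effects would almost cancel. The tetrasubstituted alkene should pull the reaction energy toward thermoneutral, leaving the opening slightly uphill. The forecaster reasoned that the rotation of the two groups on C6 would keep the barrier near the parent value. That barrier should be one of a thermally accessible opening.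

Now the calculation. The level is ωB97M-V/def2-TZVP//B3LYP-D3(BJ)/def2-SVP in the gas phase and the energies are given in electronic energy, unless something else is named; a barrier is counted from the reactant at its lowest located minimum. The saddle point stands at a barrier of 32.4 kcal/mol in electronic energy above the reactant at its lowest located minimum at ωB97M-V/def2-TZVP//B3LYP-D3(BJ)/def2-SVP in the gas phase. The blind forecast of 27.0 kcal/mol for the barrier in electronic energy above the reactant at its lowest located minimum at ωB97M-V/def2-TZVP//B3LYP-D3(BJ)/def2-SVP in the gas phase was 5.4 kcal/mol too low.

The next matter is the starting point of the count. Counting from the path's own end gives a barrier of 32.3 kcal/mol in electronic energy above the minimum at the reactant end of the path at ωB97M-V/def2-TZVP//B3LYP-D3(BJ)/def2-SVP in the gas phase.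

The level comes next, on unchanged structures. With the saddle point and the minima on both sides kept as optimised at B3LYP-D3(BJ)/def2-SVP, the barrier in electronic energy above the reactant at its lowest located minimum in the gas phase comes to 29.0 kcal/mol at B3LYP-D3(BJ)/def2-SVP, 29.8 kcal/mol at B3LYP/6-31G(d), 31.1 kcal/mol at M06-2X/def2-TZVP, 34.3 kcal/mol at ωB97X-D/def2-SVP and 32.4 kcal/mol at ωB97M-V/def2-TZVP. In a first comparison, set against B3LYP-D3(BJ)/def2-SVP, B3LYP/6-31G(d)//B3LYP-D3(BJ)/def2-SVP moves the barrier, counted from the reactant at its lowest located minimum, by 0.8 kcal/mol, which counts as about the same, both in electronic energy in the gas phase. In a second comparison, set against B3LYP-D3(BJ)/def2-SVP, M06-2X/def2-TZVP//B3LYP-D3(BJ)/def2-SVP raises the barrier, counted from the reactant at its lowest located minimum, by 2.1 kcal/mol, both in electronic energy in the gas phase. In a third comparison, set against B3LYP-D3(BJ)/def2-SVP, ωB97X-D/def2-SVP//B3LYP-D3(BJ)/def2-SVP raises the barrier, counted from the reactant at its lowest located minimum, by 5.3 kcal/mol, both in electronic energy in the gas phase.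

The last question is where the step leads, and the end point is the vinylketene `C/C(C=C=O)=C(/C)Cc1ccccc1`. The step shows a reaction energy of 5.7 kcal/mol in electronic energy between the minima at the two ends of the path at ωB97M-V/def2-TZVP//B3LYP-D3(BJ)/def2-SVP in the gas phase. The geometry's own level gives a reaction energy of 4.2 kcal/mol in electronic energy between the minima at the two ends of the path at B3LYP-D3(BJ)/def2-SVP in the gas phase. The relaxed molecules give a reaction energy of 4.7 kcal/mol in electronic energy between the separate, relaxed molecules of the two sides at ωB97M-V/def2-TZVP//B3LYP-D3(BJ)/def2-SVP in the gas phase. The blind forecast of 3.0 kcal/mol for the reaction energy in electronic energy between the separate, relaxed molecules of the two sides at ωB97M-V/def2-TZVP//B3LYP-D3(BJ)/def2-SVP in the gas phase was 1.7 kcal/mol too low, which counts as a hit.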